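In `C/[CH:9]=[CH:5]\[CH:4]=[O:2].CCO[CH:6]=[C:8](C)C>>CCO[C@@H:6]1[O:2][CH:4]=[CH:5][C@H:9](C)[C:8]1(C)C`, a methyl group sits on C9, two methyl groups sit on C8, the ethoxy group sits on C6, and O2 is the aldehyde oxygen on C4. As drawn, from left to right, this step is a hetero-Diels-Alder reaction of a heterodiene with an alkene. C9-C8 forms, O2-C6 forms, and the product holds a six-membered ring. C4-O2 drops to a single bond, C5-C4 rises to a double bond, C9-C5 drops to a single bond, and C8-C6 drops to a single bond.

The forecaster reasoned that the ethoxy group would push electron density onto C8. It reasoned that C9 would be the electron-poor end of the aldehyde system. The forecaster expected the methyl groups on C8 and C9 to work against an easy approach. It reasoned that the new bond between these branched centres would have to push those groups past each other. The forecaster expected a barrier above that of the parent unsubstituted pair. The forecaster reasoned that trading two pi bonds for two sigma bonds should be strongly downhill. It expected the lost conjugation of the aldehyde system to trim that gain. It expected the same of the new quaternary centre at C8 and of contact between the methyl groups on C8 and C9. The forecaster concluded that the step would be clearly exothermic but not extreme.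

From here on, unless the sentence names something else, read every energy as electronic energy at ωB97M-V/def2-TZVP on geometries from B3LYP-D3(BJ)/def2-SVP in the gas phase and every barrier as measured from the separated molecules. The transition state has a ring of six reacting atoms and is exo. The calculation gives a 20.2 kcal/mol barrier at ωB97M-V/def2-TZVP//B3LYP-D3(BJ)/def2-SVP in the gas phase, in electronic energy, above the separated molecules. The blind forecast of 23.0 kcal/mol for the barrier in electronic energy above the separated molecules at ωB97M-V/def2-TZVP//B3LYP-D3(BJ)/def2-SVP in the gas phase proved 2.8 kcal/mol too high.

This bare electronic figure is the starting point for the other kinds of energy. The first correction is zero-point energy, and with it the step has a 22.4 kcal/mol barrier at ωB97M-V/def2-TZVP//B3LYP-D3(BJ)/def2-SVP in the gas phase, in electronic energy with zero-point energy, above the separated molecules. Enthalpy is the next kind, with a 21.3 kcal/mol barrier at ωB97M-V/def2-TZVP//B3LYP-D3(BJ)/def2-SVP in the gas phase, in enthalpy, above the separated molecules. Free energy comes after that, with a 36.9 kcal/mol barrier at ωB97M-V/def2-TZVP//B3LYP-D3(BJ)/def2-SVP in the gas phase, in free energy (harmonic, 1 atm), above the separated molecules. Going from electronic energy to free energy (harmonic, 1 atm) at B3LYP-D3(BJ)/def2-SVP in the gas phase raises the barrier, counted from the separated molecules, by 16.7 kcal/mol. The low-mode treatment then brings a 36.9 kcal/mol barrier at ωB97M-V/def2-TZVP//B3LYP-D3(BJ)/def2-SVP in the gas phase, in free energy (low modes after Grimme, 1 atm), above the separated molecules.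

For dissolved molecules, the standard state of a free energy is the fixed reference concentration at which each species is counted, in place of a fixed gas pressure. On that footing the step has a 35.0 kcal/mol barrier at ωB97M-V/def2-TZVP//B3LYP-D3(BJ)/def2-SVP in the gas phase, in free energy (low modes after Grimme, 1 M), above the separated molecules.

What remains is where the step leads. The path has a reaction energy of -23.6 kcal/mol at B3LYP-D3(BJ)/def2-SVP in the gas phase, in electronic energy, between the minima at the two ends of the path. The step shows a reaction energy of -28.8 kcal/mol at ωB97M-V/def2-TZVP//B3LYP-D3(BJ)/def2-SVP in the gas phase, in electronic energy, between the minima at the two ends of the path. The calculation adds a reaction energy of -35.5 kcal/mol at ωB97M-V/def2-TZVP//B3LYP-D3(BJ)/def2-SVP in the gas phase, in electronic energy, between the separate, relaxed molecules of the two sides. The blind forecast of -22.0 kcal/mol for the reaction energy in electronic energy between the separate, relaxed molecules of the two sides at ωB97M-V/def2-TZVP//B3LYP-D3(BJ)/def2-SVP in the gas phase proved 13.5 kcal/mol too high.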